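The first partner, `CC[CH:6]=[N+:9]=[N-:4]`, is a chain of three reacting atoms: C6, which carries an ethyl group and one hydrogen, then the central N9 with a formal positive charge, then the terminal N4 with a formal negative charge. The second partner, `CS[CH:7]=[CH2:8]`, is an alkene whose carbon C7 bears a methylthio group, while C8 is an unsubstituted methylene end.

The product `CC[C@@H:6]1[N:9]=[N:4][C@@H:7](SC)[CH2:8]1` is a ring of five atoms. In it the ethyl-bearing carbon is joined to the methylene carbon, and the terminal nitrogen is joined to the carbon that holds the sulfur. Two bonds form: C6-C8 is a new bond and N4-C7 is a new bond. As drawn, C6-N9 drops to a single bond, and C8-C7 drops to a single bond. The formal charges on the two nitrogen atoms are gone in the product. At the saddle point the reacting atoms C6, N9, N4, C7 and C8 make up a ring of five atoms.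

Several things are open. Does the path pass through an intermediate? Where on it does the transition state lie? How high is the climb? And where do the two new bonds stand at given points along the way?

To follow a bond while it is being made, a measure is needed: by bond order is meant the Wiberg bond order in the IAO basis. An energy scale is needed as well: barriers are counted from the complex of the two partners; unless something else is named they are given in electronic energy, in the gas phase, at B3LYP-D3(BJ)/def2-SVP.

How many stages does the path have? In the calculation, the path runs in one stage.

Where is the top? Along the computed path, the transition state lies at 36% of the stretch of the path in which the bonds change, and judged by how far the bond changes have come, the transition state is early.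

How high is that top? The optimised saddle point corresponds to a barrier of 14.9 kcal/mol in electronic energy above the complex of the two partners at B3LYP-D3(BJ)/def2-SVP in the gas phase. A single-point energy on the same geometry gives a barrier of 17.0 kcal/mol in electronic energy above the complex of the two partners at ωB97M-V/def2-TZVP//B3LYP-D3(BJ)/def2-SVP in the gas phase.

What do the two contacts look like just past the top? The things to look at are the distance between the ethyl-bearing carbon and the methylene carbon, and the distance between the terminal nitrogen and the sulfur-bearing carbon. There, 49% into the stretch of the path in which the bonds change, the electronic energy at B3LYP-D3(BJ)/def2-SVP in the gas phase stands at 11.9 kcal/mol above the complex of the two partners; C6-C8 is 2.01 Å long (bond order 0.60), N4-C7 is 2.28 Å long (0.42).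

At which place does each new bond pass the midpoint of its own change? For the carbon-carbon contact, C6-C8 reaches half of its change at 43% of the stretch of the path in which the bonds change. For the nitrogen-carbon contact, N4-C7 reaches half of its change at 54% of that stretch.

What remains to be done close to the product end? The same two distances are the ones to look at again, now beside their bond orders and the energy: 96% into the stretch of the path in which the bonds change, the electronic energy at B3LYP-D3(BJ)/def2-SVP in the gas phase stands at 22.8 kcal/mol below the complex of the two partners; C6-C8 is 1.57 Å long (bond order 0.97), N4-C7 is 1.69 Å long (0.85).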